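`C[N:9]([SiH3:6])[C:5](c1ccoc1)=[O:4]`

A: N9 carries a methyl group and a silyl group, with Si6 as its silicon, and it is also bonded to C5. C5 bears a furan ring and a double bond to O4. The step as drawn is `C[N:9]([SiH3:6])[C:5](c1ccoc1)=[O:4]>>C/[N:9]=[C:5](\c1ccoc1)[O:4][SiH3:6]`.

A: As drawn, from left to right, this step is a 1,3-shift of a silyl group from nitrogen to oxygen.

B: Which bonds must change to get from one side to the other?

A: Si6-O4 forms and Si6-N9 breaks. N9-C5 rises to a double bond and C5-O4 drops to a single bond.

B: What would one expect from these structures alone, with no calculation at hand?

A: The forecaster reasoned that silicon would accept a fifth partner readily. It expected that silicon would have no need to detach from nitrogen before attaching to oxygen. One would then expect a single passage through one transition state, with no hidden intermediate.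

B: And the two bonds at silicon?

A: The forecaster expected them to change together, with neither clearly ahead of the other.

B: What should set the height of the barrier?

A: The forecaster judged that neither the furan ring nor the methyl group would have a large effect. It reasoned that the barrier would come mainly from organising the ring of reacting atoms and from the demand placed on silicon.

B: And the place of the transition state?

A: The forecaster pictured a symmetric-looking transition state. It expected that state to lie centrally between the two ends of the path.

B: Then to the calculation. On what terms do we read it?

A: The level is B3LYP-D3(BJ)/def2-SVP in the gas phase and the energies are given in electronic energy, unless something else is named; a barrier is counted from the minimum at the reactant end of the path. By bond order is meant the Wiberg bond order in the IAO basis, by charge the IAO charge.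

B: Where does the transition state lie?

A: The transition state comes at 47% of the stretch of the path in which the bonds change.

B: And Si6, between O4 and N9, at that point?

A: 47% into the stretch of the path in which the bonds change, the electronic energy at B3LYP-D3(BJ)/def2-SVP in the gas phase stands at 11.6 kcal/mol above the minimum at the reactant end of the path; Si6-O4 is 1.92 Å long (bond order 0.47), Si6-N9 is 2.02 Å long (0.47).

B: How far along is that by bond order?

A: The blind forecast that the transition state would be central holds: the two forming and breaking bonds have made 53% of their change in bond order at the transition state, on average: by that measure (under 40% early, over 60% late) it is central; where it lies on the way, in per cent of the stretch, is another measure.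

B: Do Si6-O4 and Si6-N9 change together or one after the other?

A: Si6-O4 is half changed at 41% of the stretch of the path in which the bonds change, and Si6-N9 is half changed at 49% of that stretch. The blind forecast that the two bonds would change together along the path is one that these numbers lean against: they put Si6-O4 ahead, though not by enough on every measure for a firm call.

B: And the shape of the path?

A: The forecast that the path would run in one stage holds: the path runs in one stage.

B: How high is the climb to that transition state?

A: The calculation gives a barrier of 9.6 kcal/mol in electronic energy above the minimum at the reactant end of the path at ωB97M-V/def2-TZVP//B3LYP-D3(BJ)/def2-SVP in the gas phase. Beside it stands a barrier of 11.6 kcal/mol in electronic energy above the minimum at the reactant end of the path at B3LYP-D3(BJ)/def2-SVP in the gas phase. On that height, the blind forecast of 27.0 kcal/mol for the barrier in electronic energy above the minimum at the reactant end of the path at B3LYP-D3(BJ)/def2-SVP in the gas phase was 15.4 kcal/mol too high.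

B: What does Si6-N9 look like towards the close of the stretch in which the bonds change?

A: 98% into the stretch of the path in which the bonds change, the electronic energy at B3LYP-D3(BJ)/def2-SVP in the gas phase stands at 5.3 kcal/mol above the minimum at the reactant end of the path; Si6-O4 is 1.74 Å long (bond order 0.70), Si6-N9 is 2.52 Å long (0.14). The step as a whole comes with a reaction energy of 4.4 kcal/mol in electronic energy between the minima at the two ends of the path at B3LYP-D3(BJ)/def2-SVP in the gas phase.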